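`CO[C:8]([CH:7]=[CH2:6])=[CH2:2].N#C[C:3]#[CH:4]>>CO[C:8]1=[CH:7][CH2:6][CH:4]=[C:3](C#N)[CH2:2]1`

`C[C:8]([CH:7]=[CH2:6])=[CH2:2].N#C[C:3]#[CH:4]>>C[C:8]1=[CH:7][CH2:6][CH:4]=[C:3](C#N)[CH2:2]1`

As drawn, from left to right, either reaction is a Diels-Alder reaction with an alkyne as the dienophile.

Shared by both reactions: the dienophile is cyanoacetylene, a two-carbon alkyne with the cyano group on C3 and a hydrogen on C4. Its partner in each case is a four-carbon diene, running C2, C8, C7, C6, with methylene ends at C2 and C6 and double bonds at C8-C2 and C6-C7. Two bonds form: C6-C4 and C2-C3. Nothing is drawn as breaking outright. C8-C2 drops to a single bond, C6-C7 drops to a single bond, C7-C8 rises to a double bond, and C4-C3 drops from a triple to a double bond. The one thing changed is the group on C8: a methoxy group, bonded through its oxygen, in the methoxy member, and a methyl group in the methyl member. C8 is an inner carbon of the diene. It takes part in neither new bond, but it is directly bonded to C2, one end of the new C2-C3 bond, so the group sits next to a bond-forming atom. Each product is a ring of six atoms, C8, C7, C6, C4, C3, C2, with double bonds at C7-C8 and C4-C3, the cyano group on C3, the varied group on C8, and methylene carbons at C2 and C6.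

For either member a barrier is the height above the separated molecules; the barriers are given in electronic energy, in the gas phase; at 1.0 kcal/mol or less a gap counts as too close to call; both levels use one set of geometries, optimised at B3LYP-D3(BJ)/def2-SVP.

At B3LYP/def2-SVP one finds a barrier of 21.7 kcal/mol for the methoxy member and of 20.6 kcal/mol for the methyl member: the two lie 1.1 kcal/mol apart, and the methyl member has the lower barrier.

The barriers at B3LYP-D3(BJ)/def2-SVP are 14.6 kcal/mol for the methoxy member and 13.8 kcal/mol for the methyl member: 0.8 kcal/mol apart, and so too close to call.

Going from B3LYP/def2-SVP to B3LYP-D3(BJ)/def2-SVP, the barrier of the methoxy member moves by -7.1 kcal/mol, that of the methyl member by -6.8 kcal/mol; with its sign, as the methyl member's barrier less the methoxy member's, the gap reads -1.1 kcal/mol and then -0.8 kcal/mol: a move of 0.3 kcal/mol.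

For the 215 pairs counted in this class, which 239 reactions make up, a single barrier moves by a median of 8.9 kcal/mol, the gap of a pair by a median of 0.4 kcal/mol, signs left aside; eight of ten gaps stay within 1.2 kcal/mol; 133 of the pairs have a gap that is called at B3LYP/def2-SVP: at B3LYP-D3(BJ)/def2-SVP the order is kept in 114 of these, turned round in none and too close to call in 19; the class's count takes in this pair too.

With a further pair of the class in view, the estimate of the gap at B3LYP-D3(BJ)/def2-SVP is the gap at B3LYP/def2-SVP, to within 1.2 kcal/mol in eight cases of ten; a barrier by itself moves by 8.9 kcal/mol in the median, at least twice as far as a gap (0.4 kcal/mol); the 1.2 kcal/mol comes from the spread of the gaps' moves and says nothing of the error of either level.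

The gap of this pair moves by 0.3 kcal/mol, which lies within the 1.2 kcal/mol that covers eight cases of ten; the methyl member has the lower barrier at B3LYP/def2-SVP; at B3LYP-D3(BJ)/def2-SVP the two are too close to call.

How often such an estimate holds was counted on some computed cases of the class; for further cases it may hold less often.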